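The bonds that have to change are read off the labelled reaction `C/[N:2]=[CH:1]/[C:8](C1CC1)=[N+:3]=[N-:4]>>C[n:2]1[cH:1][c:8](C2CC2)[n:3][n:4]1`. N2-N4 forms, and in the drawing nothing breaks. N2, the imine nitrogen that carries the methyl group, closes onto N4, the terminal nitrogen of the diazo unit. In the same step N2-C1 and C8-N3 drop to single bonds and C1-C8 gains double-bond character. The cyclopropyl group stays on C8, and N3 ends up between C8 and N4. The reactant has a formal plus charge on N3 and a formal minus charge on N4, and the product as drawn carries neither. The product has a five-membered ring of three nitrogens and two carbons.

The step drawn here, read from left to right, is a ring closure of an alpha-diazoimine to a 1,2,3-triazole.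

The saddle point between these two structures and the minima on both sides were optimised at B3LYP-D3(BJ)/def2-SVP, and every other level named here is a single point on those geometries. How high is the saddle point, and how far does that number differ from level to level? What energy separates the two sides, and how far does that number differ? Barriers are counted from the reactant at its lowest located minimum; unless something else is named they are given in electronic energy, in the gas phase, at B3LYP-D3(BJ)/def2-SVP.

For the closure of N2-N4, the calculation finds an 8.6 kcal/mol barrier in electronic energy above the reactant at its lowest located minimum at B3LYP-D3(BJ)/def2-SVP in the gas phase. A single point on the same structures yields an 8.4 kcal/mol barrier in electronic energy above the reactant at its lowest located minimum at PBE0-D3(BJ)/def2-SVP//B3LYP-D3(BJ)/def2-SVP in the gas phase. The next pair of single points, one functional on two basis sets, comes to an 8.9 kcal/mol barrier in electronic energy above the reactant at its lowest located minimum at ωB97X-D/def2-SVP//B3LYP-D3(BJ)/def2-SVP in the gas phase and a 10.1 kcal/mol barrier in electronic energy above the reactant at its lowest located minimum at ωB97X-D/def2-TZVP//B3LYP-D3(BJ)/def2-SVP in the gas phase. The remaining pair, again one functional on two basis sets, comes to an 11.2 kcal/mol barrier in electronic energy above the reactant at its lowest located minimum at M06-2X/6-311+G(d,p)//B3LYP-D3(BJ)/def2-SVP in the gas phase and a 12.1 kcal/mol barrier in electronic energy above the reactant at its lowest located minimum at M06-2X/def2-TZVP//B3LYP-D3(BJ)/def2-SVP in the gas phase.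

Now the reaction energies, with the levels in the same order. The step comes out with a -24.8 kcal/mol reaction energy in electronic energy between the separate, relaxed molecules of the two sides at B3LYP-D3(BJ)/def2-SVP in the gas phase. The single point that stood alone gives a -31.0 kcal/mol reaction energy in electronic energy between the separate, relaxed molecules of the two sides at PBE0-D3(BJ)/def2-SVP//B3LYP-D3(BJ)/def2-SVP in the gas phase. The pair sharing one functional gives a -31.2 kcal/mol reaction energy in electronic energy between the separate, relaxed molecules of the two sides at ωB97X-D/def2-SVP//B3LYP-D3(BJ)/def2-SVP in the gas phase and a -28.5 kcal/mol reaction energy in electronic energy between the separate, relaxed molecules of the two sides at ωB97X-D/def2-TZVP//B3LYP-D3(BJ)/def2-SVP in the gas phase. The remaining pair gives a -27.7 kcal/mol reaction energy in electronic energy between the separate, relaxed molecules of the two sides at M06-2X/6-311+G(d,p)//B3LYP-D3(BJ)/def2-SVP in the gas phase and a -27.3 kcal/mol reaction energy in electronic energy between the separate, relaxed molecules of the two sides at M06-2X/def2-TZVP//B3LYP-D3(BJ)/def2-SVP in the gas phase.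

The barriers come back now, each single point set beside the level of the optimisation, in the order used so far. Set against B3LYP-D3(BJ)/def2-SVP, PBE0-D3(BJ)/def2-SVP//B3LYP-D3(BJ)/def2-SVP moves the barrier, counted from the reactant at its lowest located minimum, by 0.1 kcal/mol, which counts as about the same, both in electronic energy in the gas phase. For the pair sharing one functional, set against B3LYP-D3(BJ)/def2-SVP, ωB97X-D/def2-SVP//B3LYP-D3(BJ)/def2-SVP moves the barrier, counted from the reactant at its lowest located minimum, by 0.3 kcal/mol, which counts as about the same, both in electronic energy in the gas phase. Its second member comes next: set against B3LYP-D3(BJ)/def2-SVP, ωB97X-D/def2-TZVP//B3LYP-D3(BJ)/def2-SVP raises the barrier, counted from the reactant at its lowest located minimum, by 1.5 kcal/mol, both in electronic energy in the gas phase. For the remaining pair, set against B3LYP-D3(BJ)/def2-SVP, M06-2X/6-311+G(d,p)//B3LYP-D3(BJ)/def2-SVP raises the barrier, counted from the reactant at its lowest located minimum, by 2.6 kcal/mol, both in electronic energy in the gas phase. Then, set against B3LYP-D3(BJ)/def2-SVP, M06-2X/def2-TZVP//B3LYP-D3(BJ)/def2-SVP raises the barrier, counted from the reactant at its lowest located minimum, by 3.5 kcal/mol, both in electronic energy in the gas phase.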